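`C[N+:5](C)([O-:4])[CH2:6]/[CH:1]=[CH:7]/c1cccc(F)c1>>C[N:5](C)[O:4][C@@H:7](c1cccc(F)c1)[CH:1]=[CH2:6]`

`CCOC(=O)/[CH:7]=[CH:1]/[CH2:6][N+:5](C)(C)[O-:4]>>CCOC(=O)[C@H:7]([CH:1]=[CH2:6])[O:4][N:5](C)C`

Taken from left to right as drawn, each of the two reactions is a [2,3]-Meisenheimer rearrangement of an allylic amine oxide.

The 3-fluorophenyl group of the 3-fluorophenyl member is replaced by an ethoxycarbonyl group in the ethoxycarbonyl member, and that is the single change between the two structures. On the left-hand side of each reaction stands an allylic amine oxide: N5 bears a formal positive charge, two methyl groups, O4 with a formal negative charge, and the methylene carbon C6; C6 is joined to C1, and C1 is double-bonded to C7. On the right-hand side stands a neutral molecule in which O4 links N5 to C7, and C7 is a stereocentre that carries a hydrogen, O4, the changed group and a terminal vinyl group made up of C1 and C6. The right-hand side has the new bond C7-O4, and C6-N5 is lost. C1-C6 rises to a double bond, and C7-C1 drops to a single bond. The changed group sits on C7 on each side, directly on an atom whose bonds change. It is bound through a ring carbon in the 3-fluorophenyl member, with the fluorine meta to that carbon, and through its carbonyl carbon in the ethoxycarbonyl member.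

Lower means more negative or less positive, and a lower member is named only where the two differ by more than 1.0 kcal/mol; the reaction energies compared are electronic ones, for the gas phase; at neither level is a structure relaxed again: reactants and products stand as optimised at B3LYP-D3(BJ)/def2-SVP; a reaction energy is, for both members, the difference between the reactant and the product, each at its lowest located minimum, left-hand side subtracted from right-hand side.

At B3LYP/def2-SVP the 3-fluorophenyl member shows a reaction energy of -13.8 kcal/mol, the ethoxycarbonyl member one of -15.1 kcal/mol; the ethoxycarbonyl member's reaction energy is the lower of the two, by 1.3 kcal/mol.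

Taken at B3LYP-D3(BJ)/def2-SVP, the reaction energy is -12.6 kcal/mol in the 3-fluorophenyl member's case and -13.9 kcal/mol in the ethoxycarbonyl member's; the difference comes to 1.3 kcal/mol, and the lower value belongs to the ethoxycarbonyl member.

On paper, the ethoxycarbonyl member's reaction forwards and the 3-fluorophenyl member's backwards add up to an exchange, whose energy is the ethoxycarbonyl member's reaction energy less the 3-fluorophenyl member's.

The shifts from B3LYP/def2-SVP to B3LYP-D3(BJ)/def2-SVP are +1.2 kcal/mol (the 3-fluorophenyl member) and +1.2 kcal/mol (the ethoxycarbonyl member); the difference is -1.3 kcal/mol both times: unchanged to the tenth.

From 81 reactions of this class 128 pairs were formed and counted: 0.6 kcal/mol is the median size of a difference's change, 2.2 kcal/mol that of a reaction energy's shift; in eight pairs out of ten the change is 1.2 kcal/mol or less; ranking is possible at B3LYP/def2-SVP for 86 pairs: at B3LYP-D3(BJ)/def2-SVP the ranking comes out the same in 72, opposite in none, too close to call in 14; this pair is one of the pairs counted for the class.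

For a pair of the class that was not counted, carry the difference at B3LYP/def2-SVP over unchanged; eight times out of ten the difference at B3LYP-D3(BJ)/def2-SVP lies within 1.2 kcal/mol of that; in 72 of the 86 ranked pairs the lower member stays the same; single reaction energies are shifted at least twice as much, 2.2 kcal/mol against 0.6 kcal/mol in the median; the counts compare one setting with the other and give no verdict on either level.

In this pair the difference is the same to the tenth at both settings, within the rule's 1.2 kcal/mol; the ranking is the same both times: the ethoxycarbonyl member lies lower at B3LYP/def2-SVP and at B3LYP-D3(BJ)/def2-SVP.

How often such an estimate holds was counted on some computed cases of the class; for further cases it may hold less often.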